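The forecaster thought first of silicon on seeing the two structures. The drawing to reason from is `CCC[N:1]([SiH3:2])[C:9](C)=[O:5]>>CCC/[N:1]=[C:9](\C)[O:5][SiH3:2]`. What can be read from it before any calculation? On the left, Si2 is bonded to N1, and N1 also carries the propyl group and is bonded to C9. C9 carries a methyl group and has a double bond to O5. On the right, Si2 is bonded to O5, and the double bond joins N1 and C9. The step drawn here, read from left to right, is a 1,3-shift of a silyl group from nitrogen to oxygen. Si2-O5 forms and Si2-N1 breaks. N1-C9 rises to a double bond, and C9-O5 drops to a single bond. The propyl group and the methyl group stay where they are on both sides of the drawing. That settles which bonds are involved. The drawing is silent on what the change costs and on what the atoms look like midway, and those are the things that have to be known.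

The forecaster pictured silicon sitting between nitrogen and oxygen at the transition state. It thought that silicon would tolerate this hypercoordination well. The forecaster reasoned that the lone pair on oxygen would already be well placed to reach silicon. It expected the cost of the barrier to lie in closing a small ring during a concerted shift. Both silicon bonds should be stretched at the transition state. The forecaster reasoned that the breaking bond to nitrogen would be the longer one because oxygen would bind silicon more tightly. The forecaster pictured a geometry roughly symmetric between the two ends. The forecaster judged that the transition state would be central.

A sceptic wants each of these questions answered by a number, one quantity at a time. Energies come first, and their footing has to be clear: what follows is free energy (harmonic, 1 M) at B3LYP-D3(BJ)/def2-TZVP on geometries from B3LYP-D3(BJ)/def2-SVP in the gas phase wherever nothing else is named, with each barrier counted from the reactant at its lowest located minimum. Do the two sides of the drawing differ in energy? The step comes with a reaction energy in free energy (harmonic, 1 M) between the separate, relaxed molecules of the two sides at B3LYP-D3(BJ)/def2-TZVP//B3LYP-D3(BJ)/def2-SVP in the gas phase that comes to 2.1 kcal/mol. What has to be climbed on the way across? The calculation gives a barrier of 11.6 kcal/mol in free energy (harmonic, 1 M) above the reactant at its lowest located minimum at B3LYP-D3(BJ)/def2-TZVP//B3LYP-D3(BJ)/def2-SVP in the gas phase. The blind forecast of 27.0 kcal/mol for the barrier in free energy (harmonic, 1 M) above the reactant at its lowest located minimum at B3LYP-D3(BJ)/def2-TZVP//B3LYP-D3(BJ)/def2-SVP in the gas phase lies 15.4 kcal/mol over the calculated value.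

Is there any resting place along the way? The path has a single stage.

So the geometry of that one saddle point is what needs examining. What does the bond to nitrogen measure as it is stretched? The computed geometries have Si2-N1 measuring 1.79 Å at the reactant end of the path and Si2-N1 measuring 2.02 Å at the transition state. The forecast of 2.10 Å for Si2-N1 is 0.08 Å longer than the calculated value and counts as a hit.

The bond to oxygen is the other unknown, and it is best read from the far end of the path. The optimised structures have Si2-O5 measuring 1.71 Å at the product end of the path and Si2-O5 measuring 1.92 Å at the transition state. The forecast of 2.00 Å for Si2-O5 is 0.08 Å longer than the calculated value and counts as a hit.

A distance does not yet say how much of a bond is present, so two further kinds of number are needed, and the charges are IAO charges and the bond orders are of Wiberg's kind, in the IAO basis, at B3LYP-D3(BJ)/def2-SVP. What remains between silicon and its two neighbours at the saddle point? The calculation finds Si2-O5 with a bond order of 0.46 at the transition state and Si2-N1 with a bond order of 0.47. The atoms of the carbon frame belong in the same inspection, with N1-C9 with a bond order of 1.55 and C9-O5 with a bond order of 1.28.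

Has charge moved between the atoms? Each atom has to be read against its own starting value. Nitrogen shows N1 with a charge of -0.44 e at the reactant end of the path beside N1 with a charge of -0.35 e at the transition state. Oxygen shows O5 with a charge of -0.48 e at the reactant end of the path beside O5 with a charge of -0.53 e at the transition state. Silicon shows Si2 with a charge of 0.74 e at the reactant end of the path beside Si2 with a charge of 0.78 e at the transition state.

One question is left: how far along the way from one end to the other does the saddle point stand? Si2-O5 stands at 59% of its change in bond order, and Si2-N1 stands at 47% of its change in bond order. The two forming and breaking bonds have made 53% of their change in bond order on average. That leaves the look of the transition state. The blind forecast that the transition state would be central holds: this is a central transition state.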